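How high is the barrier of the step `C=[C:4]1[O:5][C:3](=O)[C@:9]1(C)C(=O)C(F)(F)F>>C=[C:4]=[C:9](C)C(=O)C(F)(F)F.O=[C:3]=[O:5]`, and which number does "the barrier" stand for?

The reactant is a four-membered ring of C3, C4, O5 and C9. C9 carries a methyl group and a carbonyl group that ends in a trifluoromethyl group, and it is bonded to both C3 and C4. C3 bears a carbonyl oxygen, and C4 bears a methylene end outside the ring. O5 links C3 to C4. Reading the two sides of the arrow, C9-C3 breaks and O5-C4 breaks, while C9-C4 rises to a double bond and C3-O5 rises to a double bond. The fragment holding C3 and O5 leaves as `O=C=O`, and the rest of the molecule is `C=C=C(C)C(=O)C(F)(F)F`.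

As drawn, from left to right, this step is a loss of carbon dioxide from a 4-alkylidene beta-lactone to an allene.

Three things are open. How far above the reactant does the saddle point lie? How does that figure move from one kind of energy to the next? How does it move from one level to another?

Unless something else is named, an energy here is an electronic energy at ωB97M-V/def2-TZVP on geometries from B3LYP-D3(BJ)/def2-SVP in the gas phase, and a barrier is counted from the reactant at its lowest located minimum. On that footing the step has a 44.5 kcal/mol barrier in electronic energy above the reactant at its lowest located minimum at ωB97M-V/def2-TZVP//B3LYP-D3(BJ)/def2-SVP in the gas phase.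

Now the kind of energy changes, one term at a time, on the same structures. Zero-point energy comes in first, and the step carries a 41.6 kcal/mol barrier in electronic energy with zero-point energy above the reactant at its lowest located minimum at ωB97M-V/def2-TZVP//B3LYP-D3(BJ)/def2-SVP in the gas phase. Enthalpy is next, with a 42.1 kcal/mol barrier in enthalpy above the reactant at its lowest located minimum at ωB97M-V/def2-TZVP//B3LYP-D3(BJ)/def2-SVP in the gas phase.

The free energy of activation is the free energy of the saddle point minus that of the reactant, with the vibrational, rotational and translational terms counted in at a given temperature and standard state.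

For this step the calculation finds a 41.0 kcal/mol barrier in free energy (harmonic, 1 atm) above the reactant at its lowest located minimum at ωB97M-V/def2-TZVP//B3LYP-D3(BJ)/def2-SVP in the gas phase. Going from electronic energy to free energy (harmonic, 1 atm) at B3LYP-D3(BJ)/def2-SVP in the gas phase lowers the barrier, counted from the reactant at its lowest located minimum, by 3.5 kcal/mol. The treatment of the low modes comes next, with a 41.1 kcal/mol barrier in free energy (low modes after Grimme, 1 atm) above the reactant at its lowest located minimum at ωB97M-V/def2-TZVP//B3LYP-D3(BJ)/def2-SVP in the gas phase. The standard state is the last term to vary, and the harmonic treatment then has a 41.0 kcal/mol barrier in free energy (harmonic, 1 M) above the reactant at its lowest located minimum at ωB97M-V/def2-TZVP//B3LYP-D3(BJ)/def2-SVP in the gas phase. The treatment after Grimme then has a 41.1 kcal/mol barrier in free energy (low modes after Grimme, 1 M) above the reactant at its lowest located minimum at ωB97M-V/def2-TZVP//B3LYP-D3(BJ)/def2-SVP in the gas phase.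

Now the kind of energy stays electronic and the level varies. On the geometries optimised at B3LYP-D3(BJ)/def2-SVP, the saddle point's and those of the minima on both sides, the barrier in electronic energy above the reactant at its lowest located minimum in the gas phase comes to 40.6 kcal/mol at B3LYP-D3(BJ)/def2-SVP, 40.6 kcal/mol at B3LYP/6-31G(d), 45.6 kcal/mol at PBE0-D3(BJ)/def2-SVP, 44.4 kcal/mol at ωB97X-D/6-311+G(d,p) and 44.5 kcal/mol at ωB97M-V/def2-TZVP. Taken one at a time, going from B3LYP-D3(BJ)/def2-SVP to B3LYP/6-31G(d)//B3LYP-D3(BJ)/def2-SVP, in electronic energy in the gas phase, moves the barrier, counted from the reactant at its lowest located minimum, by 0.0 kcal/mol, which counts as about the same. Next, going from B3LYP-D3(BJ)/def2-SVP to PBE0-D3(BJ)/def2-SVP//B3LYP-D3(BJ)/def2-SVP, in electronic energy in the gas phase, raises the barrier, counted from the reactant at its lowest located minimum, by 5.0 kcal/mol. Last, going from B3LYP-D3(BJ)/def2-SVP to ωB97X-D/6-311+G(d,p)//B3LYP-D3(BJ)/def2-SVP, in electronic energy in the gas phase, raises the barrier, counted from the reactant at its lowest located minimum, by 3.8 kcal/mol.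

Where does the step lead? The step has a reaction energy in electronic energy between the minima at the two ends of the path at ωB97M-V/def2-TZVP//B3LYP-D3(BJ)/def2-SVP in the gas phase that comes to -10.2 kcal/mol. The step shows a reaction energy in electronic energy between the minima at the two ends of the path at B3LYP-D3(BJ)/def2-SVP in the gas phase that comes to -12.7 kcal/mol.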